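Question: how high is the barrier for closing `C/N=C(C)\C(O)=C/N` to the four-membered ring `CC1=C(O)C(N)N1C`, how long is the new bond at the saddle point, and where along the path does that saddle point lie?

The forecaster could see the two drawn structures, the list of bonds that change, and the method and medium that were to be used. It could see no energy, no optimised geometry and no bond order. The labelled reaction is `C/[N:1]=[C:3](C)\[C:7](O)=[CH:8]/N>>C[N:1]1[C:3](C)=[C:7](O)[CH:8]1N`. Read off the drawing, the open chain runs from N1 over C3 and C7 to C8. N1 carries a methyl group, C3 a second methyl group, C7 a hydroxy group and C8 an amino group. In the step C8-N1 forms. In the drawing, C7-C8 drops to a single bond, C7-C3 rises to a double bond, and C3-N1 drops to a single bond. Nothing breaks, so the product is a ring of four atoms with one double bond inside it.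

The forecaster reasoned that such a closure should be intrinsically difficult. It argued that the small ring would be costly to build, that the open chain would give up its conjugation, and that the two ends would have to rotate before their lobes could overlap. The forecaster thought that the amino and hydroxy groups would act as donors and should make C8 more willing to reach toward nitrogen. It expected the two methyl groups to help closure slightly as well. The forecaster concluded that the barrier should come out somewhat under that of an unsubstituted closure. The forecaster assumed that the product would lie well above the reactant. It inferred that the transition state should then look like the ring, with the new bond already fairly short and the saddle point late.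

Now the calculation, beginning with geometry. The reacting atoms form a ring of four atoms at the saddle point, and the optimised structure has C8-N1 measuring 2.34 Å at the transition state. On this distance, the forecast of 2.05 Å for C8-N1 is 0.29 Å shorter than the calculated value. At the end of the closure the computed geometry shows C8-N1 measuring 1.53 Å at the product end of the path.

The energy comes next, with its convention: unless something else is named, an energy here is an electronic energy at ωB97M-V/def2-TZVP on geometries from B3LYP-D3(BJ)/def2-SVP in the gas phase, and a barrier is counted from the minimum at the reactant end of the path. The climb from the open chain to the saddle point comes out as a 58.1 kcal/mol barrier in electronic energy above the minimum at the reactant end of the path at ωB97M-V/def2-TZVP//B3LYP-D3(BJ)/def2-SVP in the gas phase. The blind forecast of 37.0 kcal/mol for the barrier in electronic energy above the minimum at the reactant end of the path at ωB97M-V/def2-TZVP//B3LYP-D3(BJ)/def2-SVP in the gas phase lies 21.1 kcal/mol under the calculated value. For the step as a whole the calculation gives a 12.8 kcal/mol reaction energy in electronic energy between the minima at the two ends of the path at ωB97M-V/def2-TZVP//B3LYP-D3(BJ)/def2-SVP in the gas phase.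

What remains is how far the bonds have come, and here by bond order is meant the Wiberg bond order in the IAO basis, by charge the IAO charge, at B3LYP-D3(BJ)/def2-SVP. The saddle point shows C8-N1 with a bond order of 0.41 at the transition state, and C8-N1 stands at 43% of its change in bond order. Around the ring stand C7-C8 with a bond order of 1.15, C7-C3 with a bond order of 1.54 and C3-N1 with a bond order of 1.25. In the computed path along the path the bonds change in one stage. As to the place of the saddle point on that path, the blind forecast that the transition state would be late does not hold: the saddle point is central.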